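`c1ccc(O[C@@H:3]([CH:7]=[CH2:5])[O:2][C:1]#[N:8])cc1`

Start at C3: it carries a phenoxy group, the oxygen O2 of the cyanate, one hydrogen and a vinyl group made up of C7 and C5, as the drawing shows: `c1ccc(O[C@@H:3]([CH:7]=[CH2:5])[O:2][C:1]#[N:8])cc1>>c1ccc(O/[CH:3]=[CH:7]\[CH2:5][N:8]=[C:1]=[O:2])cc1`. As drawn, from left to right, this step is a [3,3]-sigmatropic rearrangement of an allylic cyanate or thiocyanate to an isocyanate or isothiocyanate.

In the starting material, O2 is bonded to C1, C1 is triply bonded to N8, and nothing else sits on C1 or N8. The vinyl group ends in C5, a methylene end with two hydrogens, and C7 carries one hydrogen. C3 has four different groups on it and is a stereocentre as drawn. Reading along the atoms from N8 through C1, O2, C3 and C7 to C5 gives a chain of six atoms, with N8 at one end and C5 at the other.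

The step joins the two ends of that chain: N8-C5 forms as a new bond, and O2-C3 breaks. At the saddle point the reacting atoms form a ring of six atoms. The four bonds in between change their order as drawn: C1-O2 rises to a double bond, C3-C7 rises to a double bond, C7-C5 drops to a single bond, and N8-C1 goes from a triple to a double bond.

The product is an isocyanate, with C5 now a methylene carbon bearing N8. C3 is an alkene carbon here, still holding the phenoxy group and one hydrogen, and the new double bond is drawn with the phenoxy oxygen and C5 on the same side.

Both barriers are electronic energies in the gas phase, counted from the reactant at its lowest located minimum, on geometries from B3LYP-D3(BJ)/def2-SVP. This step's barrier reads 11.4 kcal/mol at B3LYP/def2-SVP and 9.9 kcal/mol at B3LYP-D3(BJ)/def2-SVP, a move by -1.5 kcal/mol. Of its class 165 steps are computed alike: for them that move has a median of -1.8 kcal/mol, and eight of ten lie between -2.7 kcal/mol and -0.8 kcal/mol: this step lies inside that span. Add the class's median to a barrier at B3LYP/def2-SVP: in eight of ten or more of these steps the sum lay within 1.0 kcal/mol of the barrier at B3LYP-D3(BJ)/def2-SVP; on a next step of the class allow for as much. This step's own sum, 9.6 kcal/mol, misses its barrier at B3LYP-D3(BJ)/def2-SVP by 0.3 kcal/mol: within the allowance; without the median added the miss is 1.5 kcal/mol; this step is itself among the 165 steps counted.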